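What do the drawn structures of this tetrazole say about the bonds that change as it gives up dinitrogen, and what barrier does the calculation assign to the step? The step, with its reacting atoms labelled, is `Fc1ccccc1-[c:3]1[n:1][n:7][n:5](-c2ccccc2)[n:4]1>>Fc1ccccc1[C:3]#[N+:4][N-:5]c1ccccc1.[N:1]#[N:7]`. As drawn, from left to right, this step is a loss of dinitrogen from a 2-substituted tetrazole to a nitrile imine. The reactant carries one substituent on each of two ring atoms. C3, the one carbon of the five-membered ring, bears an aryl group with a fluorine on the ring carbon next to the point of attachment, and N5 bears an unsubstituted phenyl group. Read from C3, the ring atoms are N1, N7, N5 and N4, and N4 is bonded back to C3. N1 and N7 stand side by side between C3 and N5, and neither carries a substituent. These two atoms leave as dinitrogen, and N7-N1 is drawn there as a triple bond. Two bonds break: C3-N1 breaks on one side of that pair, and N5-N7 breaks on the other. The other product is an open chain of three atoms, C3, N4 and N5, and C3-N4 is drawn in it as a triple bond. The reactant as drawn holds no formal charge, whereas in this chain N4 bears a formal positive charge and N5 a formal negative charge. A barrier is counted from the reactant at its lowest located minimum; nothing was optimised in a solvent model: the gas-phase geometries are kept, and the energy in such a model is computed on them as they are; the barriers told here are electronic energies, all at B3LYP-D3(BJ)/def2-SVP. The barrier of this step is 37.7 kcal/mol in the gas phase, 38.7 kcal/mol in a conductor-like polarizable continuum model of toluene: a change of +1.0 kcal/mol. In the class as counted, 274 steps, the median of the shifts is +1.7 kcal/mol, and +0.6 kcal/mol to +2.0 kcal/mol is the span of eight in ten; this step belongs to those counted and lies within that span. Turning to a further step of this class, the class's rule gives that step's barrier in the conductor-like model of toluene as the one in the gas phase plus 1.7 kcal/mol, the margin being 1.1 kcal/mol (so far does the span reach from its median); that margin is on the change of medium alone; more than half of the median shift is margin here (1.1 kcal/mol of 1.7 kcal/mol): the direction carries to a further step, the size much less so. Carried out on this step, the rule gives 37.7 kcal/mol plus 1.7 kcal/mol, that is 39.4 kcal/mol; in the conductor-like model of toluene the calculation finds 38.7 kcal/mol, so that 0.7 kcal/mol lies between the two, inside the margin; with nothing added the gap would be 1.0 kcal/mol.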